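`C[C:4]1=[CH:7]C[CH:9]=[CH:5]1.FC(F)(F)[CH:1]=[O:3]`

I start with the bonds. C7-C1 forms. C9-O3 forms. Those are the two new bonds, and they tie the aldehyde `[O:3]=[CH:1]C(F)(F)F` across the ends of the diene `C[C:4]1=[CH:7]C[CH:9]=[CH:5]1`.

Now the bonds that change their order. C7-C4 drops to a single bond. C5-C9 drops to a single bond. C4-C5, the link in the middle of the diene, rises to a double bond. C1-O3 drops to a single bond. I write the whole step out with its labels to keep track: `C[C:4]1=[CH:7]C[CH:9]=[CH:5]1.FC(F)(F)[CH:1]=[O:3]>>C[C:4]1=[CH:5][C@@H:9]2C[C@H:7]1[C@@H:1](C(F)(F)F)[O:3]2`.

Where do the groups sit? C4 bears the methyl group. C1 bears the trifluoromethyl group. C7 is the diene end next to C4, and it is the one that meets C1. C9 is the other diene end, and it takes O3. The methylene carbon of the five-membered ring joins C7 and C9, so it ends up as a bridge in the bicyclic product `CC1=C[C@@H]2C[C@H]1[C@@H](C(F)(F)F)O2`.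

At the saddle point the reacting atoms C1, O3, C9, C5, C4 and C7 form a ring of six atoms. The approach is exo.

That fixes the step. Now the energy. One set of geometries exists, the saddle point's and those of the minima on both sides, and every other level is a single point on them. I need the convention before any number: the level is B3LYP-D3(BJ)/def2-SVP in the gas phase and the energies are given in electronic energy, unless something else is named; a barrier is counted from the separated molecules.

What do I want to know? How high is the barrier at the geometry's own level? What does each other level do to it? How much energy does the step release at each level?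

I take the shifts ahead of the barriers, one level after another. I begin with the kindred level: in electronic energy in the gas phase, the change from B3LYP-D3(BJ)/def2-SVP to B3LYP/6-31G(d)//B3LYP-D3(BJ)/def2-SVP raises the barrier, counted from the separated molecules, by 6.2 kcal/mol. I keep that basis set and move on: in electronic energy in the gas phase, the change from B3LYP-D3(BJ)/def2-SVP to M06-2X/6-31G(d)//B3LYP-D3(BJ)/def2-SVP raises the barrier, counted from the separated molecules, by 1.4 kcal/mol. Next level: in electronic energy in the gas phase, the change from B3LYP-D3(BJ)/def2-SVP to ωB97X-D/6-311+G(d,p)//B3LYP-D3(BJ)/def2-SVP raises the barrier, counted from the separated molecules, by 4.4 kcal/mol. One more remains: in electronic energy in the gas phase, the change from B3LYP-D3(BJ)/def2-SVP to ωB97X-D/def2-TZVP//B3LYP-D3(BJ)/def2-SVP raises the barrier, counted from the separated molecules, by 6.8 kcal/mol.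

Now the barriers themselves, in the same order. Here on the geometries optimised at B3LYP-D3(BJ)/def2-SVP, the saddle point's and those of the minima on both sides, the barrier in electronic energy above the separated molecules in the gas phase comes to 5.6 kcal/mol at B3LYP-D3(BJ)/def2-SVP, 11.8 kcal/mol at B3LYP/6-31G(d), 7.0 kcal/mol at M06-2X/6-31G(d), 9.9 kcal/mol at ωB97X-D/6-311+G(d,p) and 12.3 kcal/mol at ωB97X-D/def2-TZVP.

The reaction energies get their own pass. The geometry's own level yields a reaction energy in electronic energy between the separate, relaxed molecules of the two sides at B3LYP-D3(BJ)/def2-SVP in the gas phase that comes to -20.7 kcal/mol. The next single points come out as a reaction energy in electronic energy between the separate, relaxed molecules of the two sides at B3LYP/6-31G(d)//B3LYP-D3(BJ)/def2-SVP in the gas phase that comes to -14.8 kcal/mol. After that I read a reaction energy in electronic energy between the separate, relaxed molecules of the two sides at M06-2X/6-31G(d)//B3LYP-D3(BJ)/def2-SVP in the gas phase that comes to -27.9 kcal/mol. Then comes a reaction energy in electronic energy between the separate, relaxed molecules of the two sides at ωB97X-D/6-311+G(d,p)//B3LYP-D3(BJ)/def2-SVP in the gas phase that comes to -20.5 kcal/mol. I close with a reaction energy in electronic energy between the separate, relaxed molecules of the two sides at ωB97X-D/def2-TZVP//B3LYP-D3(BJ)/def2-SVP in the gas phase that comes to -18.8 kcal/mol.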